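Notes to self, groups at the reacting atoms as drawn: `C[C:7]1=[C:1](c2cccc(Cl)c2)[N:6](C)[C:5](=[O:2])[C:8]1=O>>C[C:7](/[C:1](c1cccc(Cl)c1)=[N:6]/C)=[C:8]=O.[C-:5]#[O+:2]`. C7 carries a methyl group, C1 carries an aryl ring with chlorine meta to the point of attachment, and N6 carries a methyl group. C5 carries the carbonyl oxygen O2, and C8 carries a carbonyl oxygen that has no label. The step drawn here, read from left to right, is a loss of carbon monoxide from a pyrrole-2,3-dione to an imidoylketene.

The reactant is one five-membered ring of one nitrogen and four carbons. Going round it: N6, C5, C8, C7, C1, and back to N6. So C5 is a lactam carbonyl carbon bonded to N6, C8 is a ketone carbonyl carbon between C5 and C7, and the one double bond inside the ring as drawn is C7-C1. In the reactant, C5 has three neighbours: N6, C8 and O2.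

One molecule goes in and two come out. Two bonds break, N6-C5 and C5-C8, and these are the two bonds that hold C5 in the ring. C5 leaves with O2 as `[C-:5]#[O+:2]`, and C5-O2 rises to a triple bond. The ring is gone, and what remains is the open chain `C/[N:6]=[C:1](/[C:7](C)=[C:8]=O)c1cccc(Cl)c1`. N6-C1 rises to a double bond, which makes an imine with the aryl ring on C1 and the methyl group on N6. C8-C7 rises to a double bond, which makes a ketene unit: C8 now bears just C7 and its oxygen, and C7 keeps its methyl group. C7-C1 drops to a single bond and links the imine to the ketene.

Geometries from B3LYP-D3(BJ)/def2-SVP; on them electronic energies in the gas phase, barriers from the reactant at its lowest located minimum. Between B3LYP-D3(BJ)/def2-SVP and ωB97M-V/def2-TZVP this step's barrier moves by -2.7 kcal/mol: from 50.3 kcal/mol to 47.6 kcal/mol. For that change the class's median is -2.6 kcal/mol over 84 steps computed alike; eight of ten lie between -3.9 kcal/mol and -1.6 kcal/mol; this step lies inside that span. What to allow for on a next step of this class computed alike: 1.3 kcal/mol around the barrier at B3LYP-D3(BJ)/def2-SVP with the class's median added, as in eight of ten or more of these steps. For this step too the sum came within the allowance: 47.7 kcal/mol, 0.1 kcal/mol from its barrier at ωB97M-V/def2-TZVP.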